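What exactly changes between the two sides of this step, atom by atom? Let us start from the groups on the reacting atoms in the drawing: `C/[N:4]=[N+:5](\C)[N-:1]C(=O)C(F)(F)F.C/[CH:9]=[CH:7]/CC#N>>C[N:4]1[N:5](C)[N:1](C(=O)C(F)(F)F)[C@@H:9](C)[C@@H:7]1CC#N`. As drawn, from left to right, this step is a 1,3-dipolar cycloaddition of an azimine to an alkene.

The azimine holds an open chain of three nitrogens, N4, N5 and N1. N4 bears a methyl group and is drawn with a double bond to N5. N5, the middle atom of the chain, bears a second methyl group and the formal positive charge. N1 bears the formal negative charge and a trifluoroacetyl group: a carbonyl carbon stands directly on N1, and that carbon holds the trifluoromethyl group.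

The alkene is an open-chain nitrile. Its double bond joins C7 and C9, and each of these two carbons has one hydrogen. C9 bears a methyl group. C7 bears a cyanomethyl group, a methylene whose far end is the cyano group. These two substituents stand trans across the double bond.

On the right stands one molecule, a saturated five-membered ring made of N4, N5, N1, C9 and C7. Two bonds are new there: N4-C7 and N1-C9. No bond breaks outright. N4-N5 drops to a single bond, and C7-C9 drops to a single bond. The formal charges on N1 and N5 are gone, and the product is drawn neutral, with three single bonds at each nitrogen. C7 and C9 are now stereocentres, each drawn with a defined configuration.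

The geometries come from B3LYP-D3(BJ)/def2-SVP and stay the same at both levels; the comparison is of electronic energies in the gas phase; by reaction energy is meant the difference between the separate, relaxed molecules of the two sides. For this step the calculation gives a reaction energy of -45.8 kcal/mol at B3LYP-D3(BJ)/def2-SVP and of -34.0 kcal/mol at B3LYP-D3(BJ)/def2-TZVP, a shift of +11.8 kcal/mol. Over 232 counted steps of this class, shifts run from +8.5 kcal/mol to +11.5 kcal/mol in eight cases of ten, with a median of +10.0 kcal/mol; among those counted, this step lies over that span. For a further step of this class, add 10.0 kcal/mol to its reaction energy at B3LYP-D3(BJ)/def2-SVP to estimate the one at B3LYP-D3(BJ)/def2-TZVP, give or take 1.5 kcal/mol (how far that span reaches from its median); the margin tells how well the one level can stand in for the other in this class, not how accurate either is. This step by the rule: -45.8 kcal/mol plus 10.0 kcal/mol comes to -35.8 kcal/mol, where B3LYP-D3(BJ)/def2-TZVP gives -34.0 kcal/mol; the two values lie 1.8 kcal/mol apart, outside the margin. B3LYP-D3(BJ)/def2-TZVP puts this step's reaction energy too high: on the same geometries ωB97M-V/def2-TZVP gives -45.8 kcal/mol.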